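The question is this: when `C#Cc1ccc(Cl)cc1` adds to `C=[N+]1CCC(=O)[N-]1`, which bonds does each of the two possible orientations make, and what barrier does each have?

In `O=C1CC[N+:7](=[CH2:4])[N-:9]1` the five-membered ring holds a carbonyl carbon, two methylene carbons and the two nitrogens N7 and N9. N7 carries the formal positive charge and a double bond to C4, a methylene carbon outside the ring. N9 carries the formal negative charge and stands directly on the carbonyl carbon. In `Clc1ccc([C:6]#[CH:5])cc1` the triple bond joins C6, which bears the para-chlorophenyl ring, to C5, which bears a hydrogen. C4 and N9 are the atoms that take up the new bonds, and the alkyne can meet them in two ways.

The substituted carbon at carbon path is drawn as `O=C1CC[N+:7](=[CH2:4])[N-:9]1.Clc1ccc([C:6]#[CH:5])cc1>>O=C1CC[N:7]2[CH2:4][C:6](c3ccc(Cl)cc3)=[CH:5][N:9]12`. Here C4-C6 forms and N9-C5 forms, giving `O=C1CCN2CC(c3ccc(Cl)cc3)=CN12`. The substituted carbon at nitrogen path is drawn as `O=C1CC[N+:7](=[CH2:4])[N-:9]1.Clc1ccc([C:6]#[CH:5])cc1>>O=C1CC[N:7]2[CH2:4][CH:5]=[C:6](c3ccc(Cl)cc3)[N:9]12`. Here C4-C5 forms and N9-C6 forms, giving `O=C1CC[N:7]2[CH2:4][CH:5]=[C:6](c3ccc(Cl)cc3)[N:9]12`, with the aryl-bearing carbon on N9. Each product holds two five-membered rings that share both nitrogens. On both paths C4-N7 drops to a single bond, and the triple bond of the alkyne ends as a double bond.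

The forecaster reasoned that N9 would be the nucleophilic end and C4 the electrophilic end. It expected that N9 would approach the exposed terminal carbon C5. It thought that positive character would develop at C6 and that the aryl ring would stabilize it. It argued that the aryl group would sit better beside the small methylene C4 than beside N9 and its neighbouring carbonyl. It judged that the reverse path would leave developing charge on an unstabilized terminal carbon. The forecaster expected that the substituted carbon at carbon path would have the lower barrier, and it guessed a figure for the gap.

What follows is electronic energy at ωB97M-V/def2-TZVP on geometries from B3LYP-D3(BJ)/def2-SVP in the gas phase, with each barrier counted from the separated molecules, wherever nothing else is named. On the two barriers, the blind forecast that the substituted carbon at carbon path would have the lower barrier does not hold: the barrier in electronic energy above the separated molecules at ωB97M-V/def2-TZVP//B3LYP-D3(BJ)/def2-SVP in the gas phase on the substituted carbon at nitrogen path, 8.9 kcal/mol, is lower than that on the substituted carbon at carbon path, 10.5 kcal/mol. The blind forecast of 3.5 kcal/mol for the gap by which the substituted carbon at carbon path would lie below the other, both barriers taken in electronic energy above the separated molecules at ωB97M-V/def2-TZVP//B3LYP-D3(BJ)/def2-SVP in the gas phase, came out 5.1 kcal/mol too large.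

In the calculation, the substituted carbon at nitrogen path is favoured over the substituted carbon at carbon path, of the paths computed. In figures, the barrier in electronic energy above the separated molecules at ωB97M-V/def2-TZVP//B3LYP-D3(BJ)/def2-SVP in the gas phase of the substituted carbon at carbon path lies 1.6 kcal/mol above that of the substituted carbon at nitrogen path. The barrier in electronic energy above the separated molecules at B3LYP-D3(BJ)/def2-SVP in the gas phase on the substituted carbon at carbon path, 6.8 kcal/mol, is higher than that on the substituted carbon at nitrogen path, 3.1 kcal/mol. The two products come next: the reaction energy in electronic energy between the separate, relaxed molecules of the two sides at ωB97M-V/def2-TZVP//B3LYP-D3(BJ)/def2-SVP in the gas phase on the substituted carbon at nitrogen path, -58.2 kcal/mol, is higher than that on the substituted carbon at carbon path, -59.3 kcal/mol.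

What separates the two transition states? Charges are IAO charges and bond orders are Wiberg bond orders in the IAO basis, at B3LYP-D3(BJ)/def2-SVP. The transition state is early in both paths. Take the substituted carbon at carbon path: C4-C6 has covered 30% of the way to its product bond order at the transition state of the substituted carbon at carbon path, and N9-C5 has covered 30% of the way to its product bond order. N9-C5 and C4-C6 are about equally far along at the transition state of the substituted carbon at carbon path. Turning to the substituted carbon at nitrogen path, C4-C5 has covered 36% of the way to its product bond order at the transition state of the substituted carbon at nitrogen path, and N9-C6 has covered 16% of the way to its product bond order. C4-C5 is further along than N9-C6 at the transition state of the substituted carbon at nitrogen path.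

The charges on the reacting atoms are the next thing to read. The charge on C4 at the transition state of the substituted carbon at nitrogen path, -0.16 e, and that at the transition state of the substituted carbon at carbon path, -0.16 e, are about the same. At the alkyne carbons, the substituted carbon at carbon path has C6 with a charge of -0.10 e at the transition state of the substituted carbon at carbon path and C5 with a charge of -0.15 e. By this measure the forecaster's guess of positive character at C6 does not hold, as C6 is negative there. The substituted carbon at nitrogen path has C5 with a charge of -0.25 e at the transition state of the substituted carbon at nitrogen path and C6 with a charge of 0.00 e. There remains the ring nitrogen that takes up a new bond: the charge on N9 at the transition state of the substituted carbon at nitrogen path, -0.32 e, is more negative than that at the transition state of the substituted carbon at carbon path, -0.27 e.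

Does the charge on N9 at the transition state go along with the barrier in this pair?

In this pair the lower barrier in electronic energy above the separated molecules at ωB97M-V/def2-TZVP//B3LYP-D3(BJ)/def2-SVP in the gas phase goes with the more negative charge on N9 at the transition state.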